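Question: for the reaction `FC(F)(F)[C:3]#[N+:9][S-:5].CC[C:4]#[C:6]C(=O)OC>>CC[c:4]1[c:3](C(F)(F)F)[n:9][s:5][c:6]1C(=O)OC`, where on its path does the transition state lie, how high does it stand, and how do the two new bonds relate to each other?

Answer: at the reactant end of the path stand the two partners. The first, `FC(F)(F)[C:3]#[N+:9][S-:5]`, carries a trifluoromethyl group on C3; C3 is joined by a triple bond to N9, which bears a formal positive charge, and N9 is joined to S5, which bears a formal negative charge. The second, `CC[C:4]#[C:6]C(=O)OC`, holds a triple bond between C4 and C6, with an ethyl group on C4 and a methyl ester group on C6. As drawn, from left to right, this step is a 1,3-dipolar cycloaddition of a nitrile sulfide to an alkyne.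

The drawn product is `CC[c:4]1[c:3](C(F)(F)F)[n:9][s:5][c:6]1C(=O)OC`, a five-membered ring with one nitrogen and one sulfur side by side. Going round that ring, the atoms run C3, N9, S5, C6, C4 and back to C3, and the ring carries all three substituents: the trifluoromethyl group on C3, the ethyl group on C4 and the methyl ester group on C6. Reading the two sides against each other, two bonds must form, C3-C4 and S5-C6, so the two partners are tied at two places. C3-N9 and C4-C6, each drawn as a triple bond on the left, are ring bonds on the right.

Two conventions come in here. Throughout, energies are given in electronic energy at B3LYP-D3(BJ)/def2-SVP in the gas phase, unless something else is named, and a barrier is counted from the complex of the two partners. Here the bond orders are of Wiberg's kind, in the IAO basis and the charges are IAO charges.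

Where on the path does the transition state lie? The transition state comes at 22% of the stretch of the path in which the bonds change. Judged by how far the bond changes have come, the transition state is early. How high does it stand? The calculation gives a 7.9 kcal/mol barrier in electronic energy above the complex of the two partners at B3LYP-D3(BJ)/def2-SVP in the gas phase. Beside it stands a 7.7 kcal/mol barrier in electronic energy above the complex of the two partners at ωB97M-V/def2-TZVP//B3LYP-D3(BJ)/def2-SVP in the gas phase.

The atoms to look at there are C3 with C4 and S5 with C6. 22% into the stretch of the path in which the bonds change, the electronic energy at B3LYP-D3(BJ)/def2-SVP in the gas phase stands at 7.9 kcal/mol above the complex of the two partners; C3-C4 is 2.49 Å long (bond order 0.16), S5-C6 is 2.71 Å long (0.18).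

And do the two new bonds change together or one after the other? At the transition state, S5-C6 and C3-C4 are about equally far along. C3-C4 reaches half of its change at 52% of the stretch of the path in which the bonds change, and S5-C6 reaches half of its change at 51% of that stretch. How many stages does the path have? The path has a single stage.

The bonds to look at next are C3-C4 and S5-C6: 75% into the stretch of the path in which the bonds change, the electronic energy at B3LYP-D3(BJ)/def2-SVP in the gas phase stands at 37.3 kcal/mol below the complex of the two partners; C3-C4 is 1.69 Å long (bond order 0.98), S5-C6 is 2.11 Å long (0.90). At 75% of that stretch the path is not yet at its end: the energy there lies 50.8 kcal/mol above the minimum at the product end of the path. For the whole step the calculation finds a reaction energy in electronic energy between the minima at the two ends of the path at B3LYP-D3(BJ)/def2-SVP in the gas phase that comes to -88.1 kcal/mol. B3LYP-D3(BJ)/def2-SVP puts this step's reaction energy too high: on the same geometries ωB97M-V/def2-TZVP gives -98.9 kcal/mol.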